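Read from the drawn structures, the case is this. In `COC(=O)[CH:2]=[N+:9]=[N-:4]` the carbon C2 carries one hydrogen and a methyl ester group and is joined to N9, the central nitrogen with the formal positive charge; the terminal N4 holds the formal negative charge. In `C[C:5]([N+](=O)[O-])=[CH2:8]` the carbon C5 carries a methyl group and a nitro group, while C8 is an unsubstituted methylene end. The product `COC(=O)[C@@H:2]1[N:9]=[N:4][C@:5](C)([N+](=O)[O-])[CH2:8]1` shows where the two molecules have been joined. C2-C8 forms and N4-C5 forms, so a ring closes in which the ester-bearing carbon is linked to the methylene carbon and the terminal nitrogen to the carbon that bears the nitro group. Along with this, C2-N9 drops to a single bond and C8-C5 drops to a single bond. At the saddle point the reacting atoms make up a ring of five atoms, and the ester carbonyl group is s-trans to the reacting C2-N9 double bond.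

What the drawing leaves open is the energy. How high is the barrier of this step, and how does the number depend on the level named with it? The convention comes beforehand: the level is B3LYP-D3(BJ)/def2-SVP in the gas phase and the energies are given in electronic energy, unless something else is named; a barrier is counted from the separated molecules. The saddle point and the minima on both sides were optimised there, and every other level enters as a single point on those structures.

The geometry's own level yields a barrier in electronic energy above the separated molecules at B3LYP-D3(BJ)/def2-SVP in the gas phase that comes to 9.4 kcal/mol. The product side follows with a -25.5 kcal/mol reaction energy in electronic energy between the separate, relaxed molecules of the two sides at B3LYP-D3(BJ)/def2-SVP in the gas phase. With the dispersion term left out, the calculation gives a barrier in electronic energy above the separated molecules at B3LYP/def2-SVP//B3LYP-D3(BJ)/def2-SVP in the gas phase that comes to 17.9 kcal/mol. On that term itself, at B3LYP-D3(BJ)/def2-SVP, in electronic energy, the D3(BJ) dispersion term lowers the barrier, counted from the separated molecules, by 8.5 kcal/mol.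

Next in the sequence stands the level of the other hybrid with the same basis set, for which one obtains a barrier in electronic energy above the separated molecules at PBE0-D3(BJ)/def2-SVP//B3LYP-D3(BJ)/def2-SVP in the gas phase that comes to 8.8 kcal/mol. As for the shift, set against B3LYP-D3(BJ)/def2-SVP, PBE0-D3(BJ)/def2-SVP//B3LYP-D3(BJ)/def2-SVP moves the barrier, counted from the separated molecules, by 0.7 kcal/mol, which counts as about the same, both in electronic energy in the gas phase. Its triple-zeta counterpart returns a barrier in electronic energy above the separated molecules at PBE0-D3(BJ)/def2-TZVP//B3LYP-D3(BJ)/def2-SVP in the gas phase that comes to 11.9 kcal/mol. Here set against B3LYP-D3(BJ)/def2-SVP, PBE0-D3(BJ)/def2-TZVP//B3LYP-D3(BJ)/def2-SVP raises the barrier, counted from the separated molecules, by 2.5 kcal/mol, both in electronic energy in the gas phase.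

Two range-separated levels remain. For the one, set against B3LYP-D3(BJ)/def2-SVP, ωB97M-V/def2-TZVP//B3LYP-D3(BJ)/def2-SVP raises the barrier, counted from the separated molecules, by 4.6 kcal/mol, both in electronic energy in the gas phase. For the other, set against B3LYP-D3(BJ)/def2-SVP, ωB97X-D/6-311+G(d,p)//B3LYP-D3(BJ)/def2-SVP raises the barrier, counted from the separated molecules, by 4.5 kcal/mol, both in electronic energy in the gas phase.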